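`COC(=O)[C:7](C#N)=[N+:1]=[N-:5].CO[CH:4]=[CH2:2]>>COC(=O)[C@@:7]1(C#N)[N:1]=[N:5][CH2:2][C@H:4]1OC`

A diazo compound whose carbon also carries a methyl ester group and a cyano group meets methyl vinyl ether, and a five-membered ring with a nitrogen-nitrogen double bond closes. Two bonds form: C7-C4 and N5-C2. Which new bond has come furthest at the transition state: the one from the diazo carbon to the methoxy-bearing carbon of the vinyl ether, or the one from the outer nitrogen to the methylene end?

The two molecules as labelled are `COC(=O)[C:7](C#N)=[N+:1]=[N-:5]` and `CO[CH:4]=[CH2:2]`, and the ring product is `COC(=O)[C@@:7]1(C#N)[N:1]=[N:5][CH2:2][C@H:4]1OC`. In the calculation, the reactant end of the path is one complex in which the two partners lie side by side.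

The Wiberg bond orders (IAO basis, at B3LYP-D3(BJ)/def2-SVP) of the bonds that change, each at the reactant end of the path, at the transition state and at the product end: C7-C4 0.00, 0.30, 0.90; N5-C2 0.00, 0.49, 0.99; C7-N1 1.28, 1.09, 0.92; C4-C2 1.86, 1.37, 0.97; N1-N5 2.48, 2.25, 1.98.

N5 is the outer nitrogen of the diazo group and C2 the methylene end of the vinyl ether; C7 is the diazo carbon and C4 the alkene carbon that bears the methoxy group. For these two bonds, at the transition state N5-C2, which forms, has gone through 50% of its change in bond order, the most among the bonds that form or break, and C7-C4, which forms, through 33%, the least. Over the bonds that form or break (C7-C4 and N5-C2), and not over those that only change their order, the synchronicity at the transition state comes to 0.80; at 1 all of them would have gone through the same share of their change in bond order. The transition state has a single imaginary frequency of 440i cm-1; of the stretching of the two forming bonds in that mode N5-C2 makes up the largest share, 56%.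

Atom by atom, the IAO charge, at B3LYP-D3(BJ)/def2-SVP, in e at the reactant end of the path, the transition state, the product end: C7 -0.15, -0.11, -0.02; N1 0.27, 0.08, -0.09; N5 -0.01, -0.03, -0.08; C4 0.07, 0.10, 0.09; C2 -0.41, -0.33, -0.20.

N1 is the inner nitrogen of the diazo group, drawn with a formal positive charge, with the diazo carbon on one side and the outer nitrogen on the other. The computed charges show that on the way to the transition state N1 has become more negative by 0.19 e: the largest such shift among the labelled atoms. Reactant end of the path, transition state, product end: in that order, the sum of the Wiberg orders of the changing bonds that end at one atom: N1 (C7-N1 and N1-N5): 3.76, 3.34, 2.90, the transition state's neither the lowest nor the highest of the three by as much as 0.10.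

For the closure of the ring of five reacting atoms, with the ester carbonyl group s-cis to the C7-N1 double bond, the calculation gives a 21.8 kcal/mol barrier in electronic energy above the separated molecules at ωB97M-V/def2-TZVP//B3LYP-D3(BJ)/def2-SVP in the gas phase.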